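Question: in the step `C/[CH:6]=[N:9]\[C:5](N)=[N:4]\N>>C[CH:6]1[N:9]=[C:5](N)[N:4]1N`, which bonds change between the labelled atoms, and what is to be allowed for on the barrier of a next step of its class? C6 bears a methyl group and one hydrogen, C5 bears an amino group, and N4 bears another amino group through a nitrogen-nitrogen bond, while N9 is bonded to C6 and C5 alone. The steps of its class are taken from two public data sets and computed anew: those in which the same pattern of bonds between the same elements forms, breaks and changes in order.

The reactant is an open chain in which double and single bonds alternate along C6, N9, C5 and N4: a double bond joins C6 to N9, a single bond joins N9 to C5, and a double bond joins C5 to N4. The product holds the same atoms, with the same count of hydrogens, so one molecule turns into an isomer of itself. The new bond is C6-N4, and it joins the two ends of that stretch of four atoms. C6-N9 drops to a single bond, C5-N9 rises to a double bond, and C5-N4 drops to a single bond. Nothing is lost from the chain, and every bond to hydrogen stays as drawn. At the saddle point the reacting atoms form a ring of four atoms.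

The product is a four-membered ring of C6, N9, C5 and N4. C6 is now a saturated carbon that bears the methyl group, its hydrogen and the two ring nitrogens N9 and N4. N4 now has three single bonds, to C6, to C5 and to its amino group. N9 carries the ring double bond to C5, and C5 keeps its amino group.

Electronic energies in the gas phase, barriers from the minimum at the reactant end of the path; both levels on geometries from B3LYP-D3(BJ)/def2-SVP. This step's barrier reads 33.3 kcal/mol at M06-2X/def2-TZVP and 31.5 kcal/mol at ωB97M-V/def2-TZVP, a move by -1.8 kcal/mol. That move has a median of -1.9 kcal/mol in its class (33 steps computed alike) and runs from -2.3 kcal/mol to -1.4 kcal/mol in eight of ten: this step lies inside that span. Add the class's median to a barrier at M06-2X/def2-TZVP: in eight of ten or more of these steps the sum lay within 0.5 kcal/mol of the barrier at ωB97M-V/def2-TZVP; on a next step of the class allow for as much. This step's own sum, 31.4 kcal/mol, misses its barrier at ωB97M-V/def2-TZVP by 0.1 kcal/mol: within the allowance; without the median added the miss is 1.8 kcal/mol; this step is itself among the 33 steps counted.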